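`CO[C:3](=[O:9])[CH-:6][N+:5]#[C:1]c1ccc(F)cc1>>CO[c:3]1[o:9][c:1](-c2ccc(F)cc2)[n:5][cH:6]1`

`CO[C:3](=[O:9])[CH-:6][N+:5]#[C:1]c1ccc(C(C)=O)cc1>>CO[c:3]1[o:9][c:1](-c2ccc(C(C)=O)cc2)[n:5][cH:6]1`

One class holds both reactions shown: taken from left to right as drawn, either one is a ring closure of a C-acyl nitrile ylide to an oxazole.

One change separates the two reactions: the para position of the benzene ring holds a fluorine in the 4-fluorophenyl member and an acetyl group in the 4-acetylphenyl member. The rest of the drawing applies to both. Left-hand side: an open chain, a methyl ester whose carbon C3 is double-bonded to O9 and attached to C6, which carries one hydrogen and the formal negative charge. C6 is bonded to N5, the formal positive centre, and N5 is triple-bonded to C1, which carries the aryl ring. Right-hand side: a neutral oxazole, a five-membered ring of O9, C1, N5, C6 and C3, with the methoxy group on C3 and the aryl ring on C1. New on the right is the C1-O9 bond, which closes the ring. C3-O9 drops to a single bond. C6-C3 rises to a double bond. C1-N5 goes from triple to double. Both formal charges are gone. Now the position of the changed group: on both sides the substituted aryl ring is attached directly to C1, an atom whose bonds change. The fluorine or the acetyl group itself is further off, on the ring carbon para to the one bonded to C1.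

One definition serves both members: right-hand side less left-hand side, taken between the reactant and the product, each at its lowest located minimum; structures are not part of the comparison: reactants and products are the gas-phase ones in both media; only the medium changes; the reaction energies stay electronic and at B3LYP-D3(BJ)/def2-SVP; a difference of 1.0 kcal/mol or less is too close to call; above that, the lower reaction energy is the more negative or less positive one.

Taken in the gas phase, the reaction energy is -24.0 kcal/mol in the 4-fluorophenyl member's case and -23.3 kcal/mol in the 4-acetylphenyl member's: a difference of 0.7 kcal/mol, too close to call.

For the reaction energy in a conductor-like polarizable continuum model of acetonitrile the calculation returns -23.1 kcal/mol for the 4-fluorophenyl member and -22.0 kcal/mol for the 4-acetylphenyl member: a difference of 1.1 kcal/mol, and the 4-fluorophenyl member lies lower.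

Subtracting the 4-fluorophenyl member's reaction energy from the 4-acetylphenyl member's gives the energy of a formal exchange: the 4-acetylphenyl member's reaction forwards, the 4-fluorophenyl member's backwards.

As the medium changes, the 4-fluorophenyl member's reaction energy shifts by +0.9 kcal/mol, the 4-acetylphenyl member's by +1.3 kcal/mol; with its sign, the difference is +0.7 kcal/mol before and +1.1 kcal/mol after the change, 0.4 kcal/mol apart.

For this class the count runs over 40 pairs, which draw on 41 reactions: a reaction energy shifts by 1.2 kcal/mol in the median, a difference by 0.6 kcal/mol (sizes only); eight in ten differences change by 0.8 kcal/mol at most; 29 pairs can be ranked in the gas phase, and in the conductor-like model of acetonitrile the ranking is unchanged in 26, reversed in none and lost, as too close, in 3; the pairs counted for the class include this pair.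

For a pair of the class that was not counted, estimate the difference in the conductor-like model of acetonitrile by the one in the gas phase; eight times out of ten the two lie within 0.8 kcal/mol; in 26 of the 29 ranked pairs the lower member stays the same; for a single reaction energy the median shift is 1.2 kcal/mol: at least twice a difference's 0.6 kcal/mol; agreement between the two settings is counted; the accuracy of the continuum model is a separate matter.

The rule, applied to this pair, misses by 0.4 kcal/mol, within the 0.8 kcal/mol allowed; no ranking can be given in the gas phase; in the conductor-like model of acetonitrile the 4-fluorophenyl member is the lower.

How often such an estimate holds was counted on some computed cases of the class; for further cases it may hold less often.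

The gas-phase reaction energies are better taken from ωB97M-V/def2-TZVP, which on the same geometries gives -30.7 kcal/mol for the 4-fluorophenyl member and -30.7 kcal/mol for the 4-acetylphenyl member.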